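The forecaster's first thought on seeing the structures is that this would be a four-centre fragmentation done in one motion. Let us put the reactant `C=[CH:9]/[C:2](N)=[N:1]\[CH:5]=O` on the board beside the products `N[C:2]#[N:1]` and `C=[CH:9][CH:5]=O`. Reading the drawings ourselves: in the reactant the formyl carbon C5 is bonded to N1, N1 is doubly bonded to C2, and C2 bears both the amino group and the vinyl carbon C9. In the products C5 is bonded to C9, and C2 and N1 make up a cyano group that keeps the amino group. So C5-C9 forms, C2-C9 breaks and C5-N1 breaks, and the four reacting atoms make a ring of four at the transition state.

Now the reasoning behind the guesses. The forecaster reasoned that a four-membered ring of this kind would be orbitally awkward for a thermal shift of an acyl group. It reasoned that the amino group should ease the loss of the formyl carbon from nitrogen, and, mistakenly, that the vinyl group could spread whatever character builds up on C9; in fact C9 is itself a vinyl carbon, so a charge or radical left by its breaking σ bond would lie outside the π system. The forecaster judged that these helps would not remove the basic cost of the small ring, so the barrier should stay high. The forecaster assumed that the bond bookkeeping would leave the step somewhat uphill, and it inferred that the transition state should therefore be late. From that it pictured the breaking C2-C9 bond as well stretched, and the forming C5-C9 bond was expected to be the longer of the two.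

We turn to the geometry. At the saddle point the calculation gives C5-C9 at 1.78 Å and C2-C9 at 1.90 Å and C5-N1 at 1.77 Å at the transition state. On the two bonds at C9: C5-C9 at the transition state, 1.78 Å, is shorter than C2-C9, 1.90 Å.

Before we talk about how far each bond has changed, a word on terms: by bond order is meant the Wiberg bond order in the IAO basis, by charge the IAO charge, at B3LYP-D3(BJ)/def2-SVP on the data set's geometries. For the bond that forms, the calculation gives a C5-C9 bond order of 0.59 at the transition state, and for the fourth bond of the ring it gives a C2-N1 bond order of 2.07. On the two bonds that break: the bond order of C5-N1 at the transition state, 0.53, is larger than that of C2-C9, 0.42. As shares of the change, C5-C9 has made 55% of its change in bond order at the transition state, and C2-C9 has made 59% of its change in bond order. For the third bond, C5-N1 has made 53% of its change in bond order. Over the ring, on average the three forming and breaking bonds stand at 56% of their change in bond order. The charges around the ring come out as C5 with a charge of 0.30 e, N1 with a charge of -0.36 e and C9 with a charge of -0.23 e.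

Now we need energies, and a convention for them: energies are given in electronic energy at B3LYP-D3/TZVP in the gas phase, unless something else is named, and a barrier is counted from the reactant as the data set optimised it on its own. The RGD1 data set gives the energies, at B3LYP-D3/TZVP; ours, on the set's geometries, are the bond orders and charges, at B3LYP-D3(BJ)/def2-SVP; the set assigned the saddle point to this reaction with a trained classifier, and it reports no path followed from it at a DFT level. For the fragmentation the calculation gives an 88.8 kcal/mol barrier in electronic energy at B3LYP-D3/TZVP in the gas phase (above the reactant as the data set optimised it on its own). Between the two sides it gives a reaction energy in electronic energy at B3LYP-D3/TZVP in the gas phase (between the molecules of the two sides, each as the data set optimised it on its own) that comes to 22.9 kcal/mol. For the way back it gives a reverse barrier in electronic energy at B3LYP-D3/TZVP in the gas phase (above the separate products, each as the data set optimised it on its own) that comes to 65.9 kcal/mol.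

That leaves the items one by one. On the barrier: the blind forecast of 58.0 kcal/mol for the barrier in electronic energy at B3LYP-D3/TZVP in the gas phase (above the reactant as the data set optimised it on its own) was 30.8 kcal/mol too low. On the position of the transition state: the blind forecast that the transition state would be late does not hold: this is a central transition state. On the forming bond: the blind forecast of 2.05 Å for C5-C9 at the transition state was 0.27 Å too long. On the breaking bond at C9: the forecast of 1.95 Å for C2-C9 was 0.05 Å too long, which counts as a hit.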